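What changes, atom by atom, between the two sides of this step?

Start with the groups on and next to the reacting atoms, which the drawing shows directly: `CC[C:9](=[O:3])[CH:4]=[C:5]=[O:8].C[C:7](C(F)(F)F)=[O:2]>>CC[C:9]1=[CH:4][C:5](=[O:8])[O:2][C@:7](C)(C(F)(F)F)[O:3]1`.

The step drawn here, read from left to right, is a [4+2] cycloaddition of an alpha-oxoketene with a carbonyl compound to a 1,3-dioxin-4-one.

On the left stand two molecules. The alpha-oxoketene carries an ethyl group on C9, a ketone carbon double-bonded to O3. C9 is joined to C4, a carbon with one hydrogen, and C4 is double-bonded to C5, which is double-bonded in turn to O8. The carbonyl compound is a ketone: C7 is double-bonded to O2 and carries a methyl group and a trifluoromethyl group.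

On the right stands one molecule with a six-membered ring. Its ring runs C9, C4, C5, O2, C7, O3. Two bonds are new: O3-C7 forms between the ketone oxygen of the alpha-oxoketene and the carbon of its partner, and C5-O2 forms between the ketene carbon and the partner's oxygen. O3-C9 drops to a single bond, C4-C5 drops to a single bond, and C7-O2 drops to a single bond. C9-C4 rises to a double bond. C7 now carries the two ring oxygens, O2 and O3, beside its methyl and trifluoromethyl groups, and is drawn with one defined configuration.

Each reaction energy is taken between the separate, relaxed molecules of the two sides; electronic energies in the gas phase are used throughout; one set of geometries, optimised at B3LYP-D3(BJ)/def2-SVP, serves both levels.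

The reaction energy of this step is -32.6 kcal/mol at M06-2X/def2-TZVP, -30.8 kcal/mol at ωB97M-V/def2-TZVP: the reaction energy shifts by +1.8 kcal/mol.

In this class, with 473 steps counted, the same change of level shifts the reaction energy by +1.9 kcal/mol in the median, by +1.2 kcal/mol to +2.5 kcal/mol in eight of ten; this step is among those counted and lies inside that span.

For a further step of this class, add 1.9 kcal/mol to its reaction energy at M06-2X/def2-TZVP to estimate the one at ωB97M-V/def2-TZVP, with a margin of 0.7 kcal/mol, that span's farthest reach from its median; it is the shift's spread that the margin measures: how near either level comes to the true value is another matter.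

For this step the rule yields -32.6 kcal/mol plus 1.9 kcal/mol, that is -30.7 kcal/mol; the calculation at ωB97M-V/def2-TZVP has -30.8 kcal/mol; the difference, 0.1 kcal/mol, is inside the margin.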